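`C/[CH:8]=[CH:4]/[CH:5]=[CH2:7].FC(F)[CH:3]=[O:6]`

Look at the ring of six atoms in which the bonds change, C3, O6, C7, C5, C4 and C8, and follow them through the reaction as drawn for the difluoromethyl member: `C/[CH:8]=[CH:4]/[CH:5]=[CH2:7].FC(F)[CH:3]=[O:6]>>C[C@H:8]1[CH:4]=[CH:5][CH2:7][O:6][C@@H:3]1C(F)F`. The diene supplies four of these atoms, C8, C4, C5 and C7, and the aldehyde supplies the other two, C3 and O6. Two bonds form: C8-C3 joins the methyl-bearing end of the diene to the carbonyl carbon, and C7-O6 joins its methylene end to the carbonyl oxygen. C3-O6 drops to a single bond, C8-C4 and C5-C7 drop to single bonds, and C4-C5 rises to a double bond. What you get is the ring `C[C@H:8]1[CH:4]=[CH:5][CH2:7][O:6][C@@H:3]1C(F)F`, with the methyl group on C8 and the difluoromethyl group on its neighbour C3.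

Now make the one change. The diene stays as it is, and the difluoromethyl group on C3 gives way to a 2-chlorophenyl group, in the aldehyde `[O:6]=[CH:3]c1ccccc1Cl`. Where does that group sit? On C3 itself, an atom of the ring that takes on a new bond. Two questions are open for you. What does the exchange do to the barrier? And what do the two transition states look like, atom by atom?

Energies come in here, and unless something else is named, an energy here is an electronic energy at ωB97M-V/def2-TZVP on geometries from B3LYP-D3(BJ)/def2-SVP in the gas phase and a barrier is counted from the separated molecules. Each member's transition state is the exo one; the endo paths are not compared here. How high are the barriers, then? In the calculation, going from the 2-chlorophenyl member to the difluoromethyl member lowers the barrier in electronic energy above the separated molecules at ωB97M-V/def2-TZVP//B3LYP-D3(BJ)/def2-SVP in the gas phase by 4.3 kcal/mol, from 26.7 kcal/mol to 22.4 kcal/mol.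

Now to the transition states, and for these you need one convention: by bond order is meant the Wiberg bond order in the IAO basis, by charge the IAO charge, at B3LYP-D3(BJ)/def2-SVP. The group stands on C3. The atom to ask about next is C3 itself, the carbon on which C8-C3 closes. What charge does it carry? By the calculation, the charge on C3 at the transition state of the difluoromethyl member, 0.10 e, is more negative than that at the transition state of the 2-chlorophenyl member, 0.14 e. Then the new bonds. In the 2-chlorophenyl member, how do C8-C3 and C7-O6 stand against each other? There, C7-O6 and C8-C3 are about equally far along at the transition state of the 2-chlorophenyl member. Now set the remaining ring atoms and the progress of the two new bonds side by side: the two members are about the same in the mean share of their change in bond order that the two forming bonds have made, the charge on C8, the charge on C7, the charge on O6 and the synchronicity, all at the transition state.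

Where does the path end for each member, with the ring closed? Here you find that the reaction energy in electronic energy between the separate, relaxed molecules of the two sides at ωB97M-V/def2-TZVP//B3LYP-D3(BJ)/def2-SVP in the gas phase for the difluoromethyl member, -31.8 kcal/mol, is lower than that for the 2-chlorophenyl member, -24.7 kcal/mol. One last look at the barriers, this time from the method that supplied the geometries: the barrier in electronic energy above the separated molecules at B3LYP-D3(BJ)/def2-SVP in the gas phase for the difluoromethyl member, 14.4 kcal/mol, is lower than that for the 2-chlorophenyl member, 20.8 kcal/mol.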